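How far does the barrier of this step differ from one level of theory to the next?

Let us begin with the bonds that have to be made in `[CH:8]#[N+:3][NH-:2].Fc1c(F)c(F)c(C[C:9]#[CH:1])c(F)c1F>>Fc1c(F)c(F)c(C[c:9]2[cH:8][n:3][nH:2][cH:1]2)c(F)c1F`: C8-C9 and N2-C1 are the two that form. Now read the left side slowly. In the small molecule, C8 carries one hydrogen and is joined by a triple bond to N3, which bears a formal positive charge. N3 is joined to N2, which carries a hydrogen and a formal negative charge. In the other molecule, C1 carries one hydrogen and is joined by a triple bond to C9, and C9 carries a methylene group leading to a benzene ring with five fluorine atoms. So the two ends of the chain C8, N3, N2 are the atoms that bond to the two carbons of that triple bond. On the right, C9, C8, N3, N2 and C1 stand in a five-membered ring, and the formal charges are gone. C9-C1 and C8-N3 are drawn as triple bonds on the left, and in that ring neither is triple. As drawn, from left to right, this step is a 1,3-dipolar cycloaddition of a nitrile imine to an alkyne.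

Between the two sides lies a saddle point, where the reacting atoms form a ring of five atoms. The saddle point and the minima on both sides were optimised at B3LYP-D3(BJ)/def2-SVP, and every other level here is a single point on those geometries. Two things are open. How high does the saddle point lie above the separated molecules, and what is the reaction energy? And what do those two numbers come to at the other levels?

To fix the terms, unless something else is named, an energy here is an electronic energy at B3LYP-D3(BJ)/def2-SVP in the gas phase and a barrier is counted from the separated molecules. The calculation gives this step a 6.3 kcal/mol barrier above the separated molecules, in electronic energy at B3LYP-D3(BJ)/def2-SVP in the gas phase. For the whole step there is a reaction energy that comes to -111.4 kcal/mol between the separate, relaxed molecules of the two sides, in electronic energy at B3LYP-D3(BJ)/def2-SVP in the gas phase.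

Now keep the basis set of that level and change the functional. This single point yields an 8.9 kcal/mol barrier above the separated molecules, in electronic energy at ωB97X-D/def2-SVP//B3LYP-D3(BJ)/def2-SVP in the gas phase. For the whole step it yields a reaction energy that comes to -120.0 kcal/mol between the separate, relaxed molecules of the two sides, in electronic energy at ωB97X-D/def2-SVP//B3LYP-D3(BJ)/def2-SVP in the gas phase. Going from B3LYP-D3(BJ)/def2-SVP to ωB97X-D/def2-SVP//B3LYP-D3(BJ)/def2-SVP, in electronic energy in the gas phase, raises the barrier, counted from the separated molecules, by 2.6 kcal/mol.

Next, change the functional and the basis set at once. What comes out? This single point has a 10.7 kcal/mol barrier above the separated molecules, in electronic energy at M06-2X/def2-TZVP//B3LYP-D3(BJ)/def2-SVP in the gas phase. For the whole step it has a reaction energy that comes to -108.7 kcal/mol between the separate, relaxed molecules of the two sides, in electronic energy at M06-2X/def2-TZVP//B3LYP-D3(BJ)/def2-SVP in the gas phase. Going from B3LYP-D3(BJ)/def2-SVP to M06-2X/def2-TZVP//B3LYP-D3(BJ)/def2-SVP, in electronic energy in the gas phase, raises the barrier, counted from the separated molecules, by 4.4 kcal/mol.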